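`FC(F)(F)c1cccc(/[CH:3]=[CH:5]/[CH2:1][Si:6](F)(F)F)c1`

A trifluorosilyl group sits on C1 of the starting material, a methylene carbon with two hydrogens, and an aryl group sits on C3, at the other end of a three-carbon chain. Between them stands C5, which carries one hydrogen and nothing else. C3 also carries one hydrogen. The aryl group is a benzene ring with a trifluoromethyl group meta to the point where C3 is attached. C3 and C5 share the double bond, drawn trans, and C1 is a saturated carbon joined to C5 by a single bond. Silicon, Si6, holds three fluorines and C1 as its four neighbours. The reaction as drawn is `FC(F)(F)c1cccc(/[CH:3]=[CH:5]/[CH2:1][Si:6](F)(F)F)c1>>FC(F)(F)c1cccc([C@@H:3]([CH:5]=[CH2:1])[Si:6](F)(F)F)c1`. As drawn, from left to right, this step is a 1,3-silyl shift of an allylsilane.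

Now read the two sides atom by atom. On the left, Si6 is bonded to C1, and C3 has only its hydrogen, its aryl group and C5 as neighbours. On the right, Si6 is bonded to C3, and C1 has only its two hydrogens and C5 as neighbours. Si6-C3 forms. Si6-C1 breaks. The silicon group has therefore passed from one end of the three-carbon chain to the other, and the double bond has shifted with it: C1-C5 rises to a double bond, while C5-C3 drops to a single bond.

The product has a new look at both ends of the chain. C1 is now the methylene end of a vinyl group, made up of C1 and C5. C3 is now a saturated carbon with four different groups on it: hydrogen, the aryl group, the trifluorosilyl group and that vinyl group. That makes C3 a stereocentre, and the product is drawn as one configuration. The starting material has no stereocentre. The three fluorines stay on Si6 throughout, each hydrogen stays on its own carbon, the aryl group stays on C3, and the trifluoromethyl group and the benzene ring are untouched. One molecule goes in and one comes out, an isomer of the starting material built from the same atoms.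

Energies are electronic, at B3LYP-D3(BJ)/def2-SVP in the gas phase, counted from the minimum at the reactant end of the path; how far a bond has come means the share made of its change in Wiberg bond order between the path's two ends. The step has a barrier of 47.0 kcal/mol and a reaction energy of +6.0 kcal/mol. The saddle point has Si6-C3 at 2.19 Å (bond order 0.33) and Si6-C1 at 2.22 Å (bond order 0.31). On the mean the two forming and breaking bonds have come 52% of their way at the saddle point; the 181 steps of its class computed alike show a median of 51%, eight of ten between 49% and 53%: this step lies at the upper edge of that span, within a point of its end. Up to a reaction energy of +4.2 kcal/mol, their median, these steps make up the less uphill half, with saddle points at a median of 51%; the other half at 53%: in this class the bonds have come less far at the saddle points of the less uphill steps; this step is of the more uphill half. Three classes computed alike, in the order of their median reaction energies, each with that median and with the median of how far the bonds have come at its saddle points: 695 steps of the kind a 1,3-dipolar cycloaddition of a sulfine (a thiocarbonyl oxide) to an alkyne: -56.6 kcal/mol, 30%; 195 steps of the kind a rearrangement of an isocyanide to a nitrile: -19.3 kcal/mol, 61%; this step's own class, 181 steps: +4.2 kcal/mol, 51%. Over the steps of this step's class the bond in Si6-C3's place is the further along at the saddle point in 0 of every 100, the one in Si6-C1's place in 98; in 2 the two are level or no call can be made; in this step Si6-C1 is the further along. On a next step of this step's class allow for 2 points to either side of the class's median: eight of ten or more of its steps lie within that; less far the less uphill that next step is. At the more reliable ωB97M-V/def2-TZVP the median reaction energy for the 1,3-dipolar cycloaddition of a sulfine to an alkyne would be about -49 kcal/mol in place of -56.6 kcal/mol.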